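`[Rh+2:5]<-1<-2<-3<-4(<-[n:2]5c(-c6ccc(c(C)[cH:6]6)C)[n+](c6C(C)(C)OC(C)(C)c6n5)[O-])([O:3]C(=[O:4])C(C)(C)C)<-[cH-]5[cH]1[cH]2[cH]3[cH]45`

The organic partner is a triazine ring with an oxide on a ring nitrogen, a fused oxygen ring bearing methyl groups and a dimethylphenyl group, and it sits on Rh5 through ring nitrogen N2. The step is this: `[Rh+2:5]<-1<-2<-3<-4(<-[n:2]5c(-c6ccc(c(C)[cH:6]6)C)[n+](c6C(C)(C)OC(C)(C)c6n5)[O-])([O:3]C(=[O:4])C(C)(C)C)<-[cH-]5[cH]1[cH]2[cH]3[cH]45>>[Rh+2:5]<-1<-2<-3<-45(<-[cH]6[cH]1[cH-]2[cH]3[cH]64)(<-[O:3]=C(C(C)(C)C)[OH:4])<-[n:2]1c(-c2[c:6]5c(C)c(cc2)C)[n+](c2C(C)(OC(c2n1)(C)C)C)[O-]`. Behind both energies and geometries stands a neural network potential, OrbMol v2. In the drawing Rh5-C6 and H6-O4 form while C6-H6 breaks. As drawn, the step is a metalation of an aromatic carbon by rhodium, with the proton passed to a bound carboxylate. In the starting complex Rh5 bears cyclopentadienyl and pivalate. The pivalate holds Rh5 through O3 and ends in the carbonyl oxygen O4. It is not drawn, but at the start C6 is in contact with Rh5. C6 is the aryl carbon flanked by the ring carbon that bears the triazine and the one that bears a methyl group. This is a single step of the cycle, from a complex treated as formed.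

The blind forecast saw the drawing, the type of step and a note on the start, and no number. It read the step as a short, pre-organised proton shift, with much of the cost of bringing the arene to the metal already paid and O4 reaching for H6 as the metal took C6. It judged the electron-rich pivalate a good internal base and the cationic rhodium electrophilic, which pointed to a low saddle, but it charged the barrier extra for the methyl beside C6, which it thought had to press against the metal fragment and the heterocycle as the aryl plane turned towards the new metallacycle; it was mistaken about the heterocycle, which is meta to that methyl and out of its reach. For the product it weighed a strong rhodium-aryl bond and an oxygen-hydrogen bond against the lost carbon-hydrogen and rhodium-carboxylate bonds, and it reckoned the neutral acid, held only through O3, a weaker ligand than the anion, though it thought the acidic hydrogen could find a partner such as the oxide oxygen, a mistaken example, as that oxygen points away from the metal and lies too far from the bound acid. With methyl strain taking back part of the gain, it settled on a slightly downhill step. At the saddle it pictured Rh5-C6 as almost finished and C6-H6 clearly stretched, with the hydrogen about midway in transfer.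

OrbMol v2 approximates ωB97M-V/def2-TZVPD, and a small network trained at this level on similar steps corrected its electronic energies. Zero-point energy is left out of the electronic energies, while a hydrogen moves in this step. The system bears one positive charge in all, with no counterion. Gas-phase electronic energy is meant, counted from the first minimum. The calculation returns a saddle point 4.4 kcal/mol above the start. The path was followed from a single starting conformer. The barrier counts from the form with a free carboxylate arm, not from the chelate. The guess of 11.0 kcal/mol for the barrier lay 6.6 kcal/mol too high. The step ends 14.7 kcal/mol below its start. The guess for the end minus the start, -3.0 kcal/mol, turned out 11.7 kcal/mol too high.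

The answer turns now to the bonds at the reacting centre. At the transition state Rh5-C6 comes to 2.20 Å; it is 2.43 Å in the reactant form and 2.04 Å in the product form. For Rh5-C6 at the transition state the guess stood at 2.21 Å, 0.01 Å too long. In the reactant form C6-H6 is 1.09 Å, at the saddle point 1.26 Å. For C6-H6 at the transition state the guess stood at 1.33 Å, 0.07 Å too long. H6-O4 passes from 1.40 Å in the transition structure to 0.98 Å in the product form. The angle C6-H6-O4 is 166° at the saddle point. The angle N2-Rh5-C6 runs from 77° at the saddle point to 79° in the product form. Rh5-O3 passes from 2.02 Å through 2.05 Å at the saddle point to 2.13 Å.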